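Look first at what sits on the reacting atoms as you see them drawn. On the left stands `[CH2:1]=[O+:4][O-:3]`: C1 carries two hydrogens and a double bond to O4, O4 bears the positive formal charge, and O3 bears the negative one. Beside it stands `CC(C)(C)[OH:9]`, an alcohol whose O9 carries H9 and a tert-butyl group. On the right stands `CC(C)(C)[O:9][CH2:1][O:4][OH:3]`, a hydroperoxide with no formal charges.

As drawn, from left to right, this step is an addition of the O-H bond of a single water or alcohol molecule across a carbonyl oxide, computed in the gas phase.

Which bonds are new on the product side? C1-O9 forms, and this joins the alcohol oxygen to the carbon of the carbonyl oxide. O3-H9 forms as well, and H9 now sits on the oxygen that bore the negative charge. And which bond is gone? O9-H9 breaks, with H9 passing from O9 to O3. C1-O4 drops to a single bond.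

Each reaction energy is taken between the separate, relaxed molecules of the two sides; the energies are electronic, in the gas phase; the geometries come from B3LYP-D3(BJ)/def2-SVP and stay the same at both levels. For this step the calculation gives a reaction energy of -52.7 kcal/mol at B3LYP-D3(BJ)/def2-SVP and of -46.5 kcal/mol at B3LYP-D3(BJ)/def2-TZVP; the shift is +6.2 kcal/mol. Over 95 counted steps of this class, the median shift is +8.8 kcal/mol, with eight of ten between +6.6 kcal/mol and +10.3 kcal/mol; among those counted, this step lies under that span. As to a further step of the class, the estimate of the reaction energy at B3LYP-D3(BJ)/def2-TZVP is the value at B3LYP-D3(BJ)/def2-SVP plus 8.8 kcal/mol, usually to within 2.2 kcal/mol, as far as that span reaches from the median; such a margin covers the move from one level to the other and says nothing of the error left at the second. Applied to this step, the rule turns -52.7 kcal/mol into -43.9 kcal/mol (plus 8.8 kcal/mol), against -46.5 kcal/mol at B3LYP-D3(BJ)/def2-TZVP; the two values lie 2.6 kcal/mol apart, outside the margin.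

How often such an estimate holds was counted on some computed cases of the class; for further cases it may hold less often.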